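`[N-:9]=[N+:4]=[O:6].O=C(Oc1ccccc1)[CH:5]=[CH2:7]`

Before any figure is quoted, what exactly changes here? Five atoms make up the ring in which the bonds change: N9, N4 and O6 of `[N-:9]=[N+:4]=[O:6]`, and C5 and C7 of `[CH2:7]=[CH:5]C(=O)Oc1ccccc1`. O6-C7 forms, and N9-C5 forms in the same step. C7-C5 drops to a single bond, and so does N4-O6. The phenyl ester group stands on C5, the atom that takes N9, and C7 is the methylene end that takes O6. The product is `O=C(Oc1ccccc1)[C@@H]1CON=N1`, with the two nitrogen atoms, the oxygen atom and the two carbon atoms in one ring.

How high is the saddle point, and does that question have one answer? A height needs a starting line and a kind of energy. For all that comes next, barriers are counted from the separated molecules; unless something else is named they are given in electronic energy, in the gas phase, at ωB97M-V/def2-TZVP//B3LYP-D3(BJ)/def2-SVP. On these terms the calculation finds a barrier in electronic energy above the separated molecules at ωB97M-V/def2-TZVP//B3LYP-D3(BJ)/def2-SVP in the gas phase that comes to 26.7 kcal/mol.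

What does the vibrational ground state add to this figure? According to the frequencies, going from electronic energy to electronic energy with zero-point energy at B3LYP-D3(BJ)/def2-SVP in the gas phase moves the barrier, counted from the separated molecules, by 1.0 kcal/mol, which counts as about the same. And the thermal terms of the enthalpy? Computed with them, the step has a barrier in enthalpy above the separated molecules at ωB97M-V/def2-TZVP//B3LYP-D3(BJ)/def2-SVP in the gas phase that comes to 26.9 kcal/mol.

What happens once two molecules must become one saddle point and the free energy is asked for? Here going from electronic energy to free energy (harmonic, 1 atm) at B3LYP-D3(BJ)/def2-SVP in the gas phase raises the barrier, counted from the separated molecules, by 11.8 kcal/mol. The step then shows a barrier in free energy (harmonic, 1 atm) above the separated molecules at ωB97M-V/def2-TZVP//B3LYP-D3(BJ)/def2-SVP in the gas phase that comes to 38.4 kcal/mol.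

Can the softest vibrations be trusted as harmonic oscillators? The treatment after Grimme places the entropy of every vibration between that of a harmonic oscillator and that of a free rotor, closer to the rotor the softer the vibration is, while zero-point energy and enthalpy stay harmonic. With this treatment the optimised structures yield a barrier in free energy (low modes after Grimme, 1 atm) above the separated molecules at ωB97M-V/def2-TZVP//B3LYP-D3(BJ)/def2-SVP in the gas phase that comes to 39.0 kcal/mol.

One matter is still open: which standard state is meant? For the harmonic variant, going from electronic energy to free energy (harmonic, 1 M) at B3LYP-D3(BJ)/def2-SVP in the gas phase raises the barrier, counted from the separated molecules, by 9.9 kcal/mol. With both choices changed, the same saddle point carries a barrier in free energy (low modes after Grimme, 1 M) above the separated molecules at ωB97M-V/def2-TZVP//B3LYP-D3(BJ)/def2-SVP in the gas phase that comes to 37.1 kcal/mol.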